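Which bonds change in the step `C[C:1](N)=[CH2:7].[H]/N=[CH:8]\ON>>[H]/N=[C:8](/ON)[CH2:7][CH:1](C)N`, and what does its barrier at two levels of theory tell us about a next step of its class? In the enamine, an amino group and a methyl group sit on C1, and C7 is a methylene end; in the other molecule, C8 bears H8, a nitrogen that carries one hydrogen, and an oxygen that carries an amino group. A carbon-carbon bond forms, a carbon-hydrogen bond forms, a carbon-hydrogen bond breaks and a carbon-carbon double bond becomes a single bond: this step and the other members of its class, steps that start from two molecules, taken from a public data set and computed anew, share this pattern of bonds. Membership goes by the changing bonds and by which of them share an atom, not by what else the molecules bear; the largest member has 10 non-hydrogen atoms. The enamine has its double bond between C1 and C7. The other molecule has a single carbon, C8, double-bonded to its nitrogen and single-bonded to its oxygen. The step joins the two molecules into one. C8-H8 breaks, and H8 passes to C1, where C1-H8 forms. C7-C8 forms between the methylene end of the enamine and the carbon of the other molecule. C1-C7 drops to a single bond. At the saddle point the reacting atoms C1, C7, C8 and H8 form a ring of four atoms. In the product, C7 is a methylene link between C1 and C8, C8 bears C7 where H8 stood, and C1 bears the former H8 as a new substituent. Both barriers are electronic energies in the gas phase, counted from the separated molecules, on geometries from B3LYP-D3(BJ)/def2-SVP. -1.2 kcal/mol: by so much this step's barrier moves from M06-2X/def2-TZVP, 60.1 kcal/mol, to ωB97M-V/def2-TZVP, 58.9 kcal/mol. Eight of ten of the 86 steps of its class computed alike show a move between -1.8 kcal/mol and +0.8 kcal/mol, with a median of -0.3 kcal/mol: this step lies inside that span. The class's median move is small, -0.3 kcal/mol, so it is the allowance that counts; take the barrier at M06-2X/def2-TZVP of a next step computed alike and add the median of its class; the barrier at ωB97M-V/def2-TZVP should lie within 1.5 kcal/mol of that: in the class itself that held for eight of ten or more of the steps. Left as it stands, this step's 60.1 kcal/mol at M06-2X/def2-TZVP lies 1.2 kcal/mol from its barrier at ωB97M-V/def2-TZVP; adding the median gives 59.8 kcal/mol and leaves 0.9 kcal/mol: within the allowance. This step belongs to the 86 steps counted.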